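We begin with `N#[C:8][CH:2]1[CH2:6][CH2:4][N:5]([CH2:3]c2cc(C(=O)O)c(=O)n3ccccc23)[CH2:1][CH2:7]1`. Geometries and energies rest on OrbMol v2 (a neural network potential). At the far end sit two fused six-membered rings sharing a nitrogen at the fusion; one of them carries a ring carbonyl and, beside it, a carboxylic acid. The same ring also bears the methylene C3, and we follow that carbon to N5, the nitrogen of a saturated six-membered ring. From N5 the ring runs along C4-C6 on one side and C1-C7 on the other, and both arms meet at C2, opposite N5, where C8 carries the nitrile. No bond forms or breaks: this is a piperidine ring passing out of its chair. Which way do the groups on N5 and C2 point at the start? Where does the ring go? What happens to the pucker, and to the nitrogen, on the way? What does the trip cost us? In the chair, C3 on N5 is equatorial and C8 on C2 is equatorial. The ring begins as a chair and ends as a twist-boat. The potential approximates ωB97M-V with def2-TZVPD. At the saddle point the total pucker of the ring comes to 0.59 Å; it is 0.58 Å in the chair and 0.80 Å in the twist-boat. The total of the bond angles around N5 moves from about 335° through 332° in the transition structure to about 340°. Gas-phase electronic energy is meant, counted from the starting form. On the way up we read a 10.8 kcal/mol barrier. The path was followed from one starting conformer. The step ends 3.2 kcal/mol above its start, and from the twist-boat we read a return barrier of 7.6 kcal/mol. The step stops short of the opposite chair, which was left out.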